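`CO[C:5](=[CH2:9])[O:6][CH2:4]/[CH:3]=[CH:2]/C1OCCO1>>CO[C:5]([CH2:9][C@@H:2](C1OCCO1)[CH:3]=[CH2:4])=[O:6]`

`CO[C:5](=[CH2:9])[O:6][CH2:4]/[CH:3]=[CH:2]/CC(C)C>>CO[C:5]([CH2:9][C@@H:2](CC(C)C)[CH:3]=[CH2:4])=[O:6]`

Read from left to right, both reactions drawn here are of one class: each is a Claisen-type [3,3]-sigmatropic rearrangement of an allyl vinyl or allyl aryl ether, sulfide or amine.

Both reactions run along one chain of six atoms: C9, C5, O6, C4, C3 and C2. In the 1,3-dioxolan-2-yl member and in the isobutyl member alike, C5 carries a methoxy group and a double bond to the methylene end C9, O6 joins C5 to the methylene carbon C4, C4 is bonded to C3, and C3 is double-bonded to C2. Each reactant is an allyl vinyl ether whose vinyl carbon C5 also bears the methoxy group. In each reaction C9-C2 forms and O6-C4 breaks. C5-O6 and C4-C3 each rise to a double bond, while C9-C5 and C3-C2 each drop to a single bond. The one group that differs stands on C2, an atom of the new bond. The 1,3-dioxolan-2-yl member has there a five-membered ring with two oxygen atoms, attached through the ring carbon between them. The isobutyl member has an open chain, attached through its methylene carbon and branching at the next carbon into two methyl groups. Each product is a methyl ester, with O6 as its carbonyl oxygen and C9 as the methylene link from C5 to C2. C2 is a stereocentre in each product, carrying a hydrogen, the varied group and a terminal vinyl group made up of C3 and C4.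

No lower barrier is named where the two lie within 1.0 kcal/mol; both media are asked on one set of geometries, optimised in the gas phase; the kind of energy and the level stay the same throughout: electronic energy, at B3LYP-D3(BJ)/def2-SVP; for either member a barrier is the height above the reactant at its lowest located minimum. The members are compared by their boat transition states, and the chair ones are left out. In the gas phase the calculation gives 19.8 kcal/mol for the 1,3-dioxolan-2-yl member and 21.8 kcal/mol for the isobutyl member; the gap is 2.0 kcal/mol, and the lower barrier is the 1,3-dioxolan-2-yl member's. The 1,3-dioxolan-2-yl member's barrier stands at 20.0 kcal/mol and the isobutyl member's at 21.1 kcal/mol in a conductor-like polarizable continuum model of acetonitrile; the 1,3-dioxolan-2-yl member's is the lower by 1.1 kcal/mol. With the change of medium the 1,3-dioxolan-2-yl member's barrier moves by +0.2 kcal/mol and the isobutyl member's by -0.7 kcal/mol; the gap, the isobutyl member's barrier less the 1,3-dioxolan-2-yl member's, goes from +2.0 kcal/mol to +1.1 kcal/mol: a move of 0.9 kcal/mol. With 1,479 pairs of 1,517 reactions of this class counted, a barrier's move has a median size of 1.3 kcal/mol, a gap's move one of 0.4 kcal/mol, and eight of ten gaps move by no more than 1.0 kcal/mol; among the 855 pairs with a called gap in the gas phase the order is the same in the conductor-like model of acetonitrile for 730, the other way round for 1 and too close to call for 124; this pair is among those counted. If a further pair of this class is in question, what the gap is in the gas phase serves as the estimate in the conductor-like model of acetonitrile, and 1.0 kcal/mol is what eight of ten keep within; against a gap's 0.4 kcal/mol, a barrier's own median move is 1.3 kcal/mol: twice as much or more; what is counted is how the change of medium carries through a pair, not the error of the continuum model. The gap of this pair moves by 0.9 kcal/mol, which lies within the 1.0 kcal/mol of eight in ten; the 1,3-dioxolan-2-yl member has the lower barrier in the gas phase and in the conductor-like model of acetonitrile alike: the order holds.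

How often such an estimate holds was counted on some computed cases of the class; for further cases it may hold less often.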